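The bonds to make and break in `CCCS(=O)(=O)[N:8]=[S:4](CC)[CH2:3][CH3:7]>>CCCS(=O)(=O)[NH:8][S:4]CC.[CH2:3]=[CH2:7]` are these: H7-N8 forms, while H7-C7 and C3-S4 break. The step drawn here, read from left to right, is a syn elimination of a sulfilimine over five centres, the nitrogen taking the beta hydrogen, giving an alkene and a sulfenamide.

The reactant, `CCCS(=O)(=O)[N:8]=[S:4](CC)[CH2:3][CH3:7]`, has at its centre a sulfur, S4, that carries two ethyl groups and a double bond to the nitrogen N8. Both atoms are drawn with no formal charge. One of the two ethyl groups is the reacting one: C3 is its methylene carbon, bonded to S4, and C7 is its methyl carbon, which holds H7 among its three hydrogens. N8 has one further neighbour, the sulfur of a propylsulfonyl group, and that sulfur bears two oxygens and a straight propyl chain. In the products, C7-C3 rises to a double bond, and the two carbons leave as ethene, `[CH2:3]=[CH2:7]`, with a methylene at each end. The other product is `CCCS(=O)(=O)[NH:8][S:4]CC`: N8 now bears the former H7, the link from N8 to S4 is drawn single, and S4 bears one ethyl group.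

Barriers from the reactant at its lowest located minimum, in electronic energy, in the gas phase, on geometries optimised at B3LYP-D3(BJ)/def2-SVP. At B3LYP/def2-SVP this step's barrier is 28.4 kcal/mol, at B3LYP-D3(BJ)/def2-SVP 28.3 kcal/mol: a move by -0.1 kcal/mol. The median move among 95 steps of its class computed alike is 0.0 kcal/mol; eight of ten are found in the span from -0.8 kcal/mol to +0.8 kcal/mol: this step lies inside that span. Little comes from the class's median move, 0.0 kcal/mol, so look to the allowance; what carries over to a next step computed alike is the barrier at B3LYP/def2-SVP plus the class's median, with an allowance of 0.8 kcal/mol, as an estimate of the barrier at B3LYP-D3(BJ)/def2-SVP: eight of ten or more of the steps counted came within the allowance. By themselves this step's two barriers differ by 0.1 kcal/mol; the sum with the median, 28.4 kcal/mol, is 0.1 kcal/mol off, within the allowance. This step is one of the 95 steps counted. This step's barrier is better taken from ωB97M-V/def2-TZVP, which on the same geometries gives 36.2 kcal/mol.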